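What does it cost an aryl radical to close a ring onto the allyl group held by the oxygen next door? The step as drawn is `[C@H]1(CCCC=C1)c1c(OC[CH:1]=[CH2:6])[c:4]c(C(C)(C)C)c(c1)O>>C1CC[C@H](C=C1)c1cc(c([c:4]2[C@@H:1]([CH2:6])COc21)C(C)(C)C)O`. As drawn, the step is an attack of an aryl radical on an allyl group that closes a five-membered ring.

Start with the left side. The radical centre is C4, a carbon of the aromatic ring that carries no hydrogen. One neighbour of C4 bears the tert-butyl group, and the other neighbour bears the oxygen of the allyl group. That oxygen is joined to a methylene carbon, which is joined to C1, and C1 is double-bonded to the terminal carbon C6. The hydroxyl and cyclohexenyl groups sit on other carbons of the aromatic ring, neither of them next to C4.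

One new bond forms, C1-C4, and C6-C1 drops to a single bond. On the right side, a five-membered ring holding the oxygen is fused to the aromatic ring, and the radical centre is C6, a methylene end hanging on C1.

How close do C4 and C1 stand at the saddle point, and how much has the double bond changed there? The computation finds a C1-C4 length of 2.25 Å at the transition state and C1-C4 at 1.53 Å in the path's last minimum. The other bond reads as C6-C1 at 1.32 Å at the path's reactant end, then C6-C1 at 1.35 Å at the saddle and C6-C1 at 1.49 Å in the path's last minimum.

Now the energies: barriers start from the starting minimum, as gas-phase electronic energy. The origin of energies and coordinates is OrbMol v2, which is a neural network potential.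

How high is the climb? This ring closure has a barrier of 5.9 kcal/mol. A single starting conformer underlies the barrier.

And where does the step finish? It carries a -27.4 kcal/mol reaction energy, between the two end minima. The potential aims to copy ωB97M-V with def2-TZVPD.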